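In `C[S@@:2](=O)[O:5][CH2:1][C:7]#[C:6]c1c(F)c(F)c(F)c(F)c1F>>C[S@@:2](=O)(=[O:5])[C:6](c1c(F)c(F)c(F)c(F)c1F)=[C:7]=[CH2:1]`, a methyl group and an oxo oxygen sit on S2, and O5 links S2 to the methylene carbon C1. C1 is joined to C7, the triple bond runs between C7 and C6, and C6 carries the pentafluorophenyl ring.

Which bonds change? C6-S2 forms and C1-O5 breaks. On the right-hand side C7-C1 and O5-S2 are drawn as double bonds, and C6-C7 has gone from triple to double. The step drawn here, read from left to right, is a [2,3] rearrangement of a propargyl sulfinate to an allenyl sulfone. At the saddle point the reacting atoms form a ring of five atoms.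

The saddle point and the minima on both sides were optimised at B3LYP-D3(BJ)/def2-SVP, and each further level here is a single point on those geometries. How high does the saddle point stand above the reactant, what is the energy of the step from end to end, and how far does each number differ from level to level?

What follows is electronic energy at B3LYP-D3(BJ)/def2-SVP in the gas phase wherever nothing else is named, with each barrier counted from the reactant at its lowest located minimum. For this step the calculation gives a 35.6 kcal/mol barrier in electronic energy above the reactant at its lowest located minimum at B3LYP-D3(BJ)/def2-SVP in the gas phase. The two ends of the step are separated by a 4.0 kcal/mol reaction energy in electronic energy between the separate, relaxed molecules of the two sides at B3LYP-D3(BJ)/def2-SVP in the gas phase.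

What does B3LYP/6-31G(d) give on those geometries? Its single point yields a 36.0 kcal/mol barrier in electronic energy above the reactant at its lowest located minimum at B3LYP/6-31G(d)//B3LYP-D3(BJ)/def2-SVP in the gas phase. For the two ends it yields a 2.9 kcal/mol reaction energy in electronic energy between the separate, relaxed molecules of the two sides at B3LYP/6-31G(d)//B3LYP-D3(BJ)/def2-SVP in the gas phase. Set against B3LYP-D3(BJ)/def2-SVP, B3LYP/6-31G(d)//B3LYP-D3(BJ)/def2-SVP moves the barrier, counted from the reactant at its lowest located minimum, by 0.4 kcal/mol, which counts as about the same, both in electronic energy in the gas phase.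

The next level to ask about is ωB97X-D/def2-SVP. The saddle point comes out with a 36.1 kcal/mol barrier in electronic energy above the reactant at its lowest located minimum at ωB97X-D/def2-SVP//B3LYP-D3(BJ)/def2-SVP in the gas phase, and the step as a whole with a 2.9 kcal/mol reaction energy in electronic energy between the separate, relaxed molecules of the two sides at ωB97X-D/def2-SVP//B3LYP-D3(BJ)/def2-SVP in the gas phase. Set against B3LYP-D3(BJ)/def2-SVP, ωB97X-D/def2-SVP//B3LYP-D3(BJ)/def2-SVP moves the barrier, counted from the reactant at its lowest located minimum, by 0.5 kcal/mol, which counts as about the same, both in electronic energy in the gas phase.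

And ωB97M-V/def2-TZVP? This single point returns a 28.0 kcal/mol barrier in electronic energy above the reactant at its lowest located minimum at ωB97M-V/def2-TZVP//B3LYP-D3(BJ)/def2-SVP in the gas phase. The step as a whole comes out with a -9.8 kcal/mol reaction energy in electronic energy between the separate, relaxed molecules of the two sides at ωB97M-V/def2-TZVP//B3LYP-D3(BJ)/def2-SVP in the gas phase. Set against B3LYP-D3(BJ)/def2-SVP, ωB97M-V/def2-TZVP//B3LYP-D3(BJ)/def2-SVP lowers the barrier, counted from the reactant at its lowest located minimum, by 7.6 kcal/mol, both in electronic energy in the gas phase.

That leaves M06-2X/6-311+G(d,p). On the same geometries the saddle point carries a 36.8 kcal/mol barrier in electronic energy above the reactant at its lowest located minimum at M06-2X/6-311+G(d,p)//B3LYP-D3(BJ)/def2-SVP in the gas phase, and the two ends show a 3.9 kcal/mol reaction energy in electronic energy between the separate, relaxed molecules of the two sides at M06-2X/6-311+G(d,p)//B3LYP-D3(BJ)/def2-SVP in the gas phase. Set against B3LYP-D3(BJ)/def2-SVP, M06-2X/6-311+G(d,p)//B3LYP-D3(BJ)/def2-SVP raises the barrier, counted from the reactant at its lowest located minimum, by 1.2 kcal/mol, both in electronic energy in the gas phase.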